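The bonds that have to be made and broken carry their atom labels in the reaction `O=[C:9]([N:2]=[N+:1]=[N-:5])[C:3]1(c2cc(F)cc(F)c2)CC1>>[N:5]#[N:1].O=[C:9]=[N:2][C:3]1(c2cc(F)cc(F)c2)CC1`. As drawn, from left to right, this step is a Curtius rearrangement. One bond forms, C3-N2, and two break, C3-C9 and N2-N1; two other bonds, C9-N2 and N1-N5, change their order. The reactant `[N-:5]=[N+:1]=[N:2][C:9](=O)[C:3]1(c2cc(F)cc(F)c2)CC1` is a single molecule, an acyl azide. Its carbonyl carbon C9 carries the oxygen atom and has single bonds to C3 and to N2, and N2 is the inner end of a chain of three nitrogen atoms, N2, N1 and N5. Along that chain the structure is drawn with two double bonds, N2-N1 and N1-N5, a formal positive charge on the central atom N1 and a formal negative charge on the terminal atom N5. C3 is a quaternary carbon of a three-membered ring. Besides C9 it bears the two methylene carbons of that ring and a difluorophenyl group, whose two fluorine atoms stand meta to C3. Of the five reacting atoms, none bears a hydrogen atom. The carbon-oxygen double bond at C9 is drawn on both sides of the reaction, and the three-membered ring and the difluorophenyl group stay attached to C3 as drawn. The reaction gives two molecules. In the isocyanate `O=[C:9]=[N:2][C:3]1(c2cc(F)cc(F)c2)CC1`, the new bond C3-N2 joins the ring carbon to nitrogen, C9-N2 rises to a double bond, and C9 now bears only N2 and the oxygen atom. N1 and N5 make up dinitrogen `N#N`, with a triple bond between them and no formal charge on either atom.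

In this class one molecule passes through the saddle point; level, geometries and harmonic frequencies: B3LYP-D3(BJ)/def2-SVP; an ideal gas, 298.15 K, 1 atm; barriers count from the reactant at its lowest located minimum. From electronic to Gibbs free energy a barrier adds three changes: zero-point energy, thermal enthalpy, and entropy times minus the temperature. 38.5 kcal/mol in electronic energy, 34.8 kcal/mol in free energy: a correction of -3.7 kcal/mol. By itself the entropy term is -1.2 kcal/mol: on one molecule's way to the saddle point, translation and nearly all rotation stay as they were. Over 220 counted reactions of the class: a median of -3.6 kcal/mol, -4.9 kcal/mol to -3.1 kcal/mol for four in five; here it lies inside that range. Taking 3.6 kcal/mol off the electronic barrier of each of these reactions gave the one in free energy to within 1.3 kcal/mol in at least four cases in five: the margin to keep. 38.5 kcal/mol less 3.6 kcal/mol leaves 34.9 kcal/mol; computed: 34.8 kcal/mol; the gap, 0.1 kcal/mol, lies inside the margin. On the same geometries the more reliable ωB97M-V/def2-TZVP gives this step an electronic barrier of 30.7 kcal/mol.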